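Before trusting any barrier, it pays to see what the molecules are. In `CC(=O)[CH:9]=[N+:1]=[N-:8]` the carbon C9 carries one hydrogen and an acetyl group, and it is joined to N1, which bears the formal positive charge; N8, at the end of the chain, bears the negative one. In `C[C:7](CO)=[CH2:4]` the methylene end C4 is joined by a double bond to C7, and C7 carries a methyl group and a hydroxymethyl group.

The product `CC(=O)[C@H:9]1[N:1]=[N:8][C@@:7](C)(CO)[CH2:4]1` is a ring of five atoms as drawn. To reach it, C9-C4 forms and N8-C7 forms. C4-C7 drops to a single bond, and C9-N1 drops to a single bond as well. At the saddle point the reacting atoms form a ring of five atoms, and the acetyl carbonyl group there is s-trans to the C9-N1 bond. The saddle point and the minima on both sides were optimised at B3LYP-D3(BJ)/def2-SVP in the gas phase; every other level enters as a single point on those geometries.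

What has to be known next? How high is the barrier, and how does the answer depend on the level that is asked? Which of the other levels shifts the number, which way, and by how much? A convention comes before any energy: what follows is electronic energy at B3LYP-D3(BJ)/def2-SVP in the gas phase wherever nothing else is named, with each barrier counted from the separated molecules.

The shifts are taken from the geometry's own level, one level at a time. Keeping the name of that level but changing the basis set, the sceptic asks what the number does, and the calculation replies that in electronic energy in the gas phase, the change from B3LYP-D3(BJ)/def2-SVP to B3LYP-D3(BJ)/6-31G(d)//B3LYP-D3(BJ)/def2-SVP lowers the barrier, counted from the separated molecules, by 1.1 kcal/mol. What of the level that has this second basis set and lacks the added term in its name? Here, in electronic energy in the gas phase, the change from B3LYP-D3(BJ)/def2-SVP to B3LYP/6-31G(d)//B3LYP-D3(BJ)/def2-SVP raises the barrier, counted from the separated molecules, by 7.8 kcal/mol. Then comes a level with another name: in electronic energy in the gas phase, the change from B3LYP-D3(BJ)/def2-SVP to PBE0-D3(BJ)/def2-TZVP//B3LYP-D3(BJ)/def2-SVP raises the barrier, counted from the separated molecules, by 3.7 kcal/mol. For the fourth of the single points, in electronic energy in the gas phase, the change from B3LYP-D3(BJ)/def2-SVP to ωB97X-D/6-311+G(d,p)//B3LYP-D3(BJ)/def2-SVP raises the barrier, counted from the separated molecules, by 5.2 kcal/mol.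

Shifts alone leave the heights unsaid, and a reader who quotes a barrier must quote it with its level. How high, then, does this one saddle point stand in each case? Set side by side, the barrier in electronic energy above the separated molecules in the gas phase, always with the saddle point and the minima on both sides as optimised at B3LYP-D3(BJ)/def2-SVP, comes to 13.7 kcal/mol at B3LYP-D3(BJ)/def2-SVP, 21.5 kcal/mol at B3LYP/6-31G(d), 12.6 kcal/mol at B3LYP-D3(BJ)/6-31G(d), 17.3 kcal/mol at PBE0-D3(BJ)/def2-TZVP and 18.8 kcal/mol at ωB97X-D/6-311+G(d,p).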